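`COc1ccc([C:8]([O:1][CH2:4][CH:9]=[CH2:6])=[CH2:5])cc1`

The ring to keep in view is the one the reacting atoms form at the saddle point: six atoms, C5, C8, O1, C4, C9 and C6, in a chair. That saddle point and the minima on both sides were optimised at B3LYP-D3(BJ)/def2-SVP in gas phase. The other two levels are single points on those structures. The step as drawn: `COc1ccc([C:8]([O:1][CH2:4][CH:9]=[CH2:6])=[CH2:5])cc1>>COc1ccc([C:8](=[O:1])[CH2:5][CH2:6][CH:9]=[CH2:4])cc1`. As drawn, from left to right, this step is a Claisen-type [3,3]-sigmatropic rearrangement of an allyl vinyl or allyl aryl ether, sulfide or amine.

Reading the two sides. In the reactant, C8 carries the aryl ring with its methoxy group, a double bond to C5 and a single bond to O1. O1 is bonded to the methylene carbon C4, C4 is bonded to C9, and C9 has a double bond to C6. In the product, C5-C6 is a new bond and O1-C4 is lost. C8-O1 rises to a double bond, which makes C8 a ketone carbon, and C5-C8 drops to a single bond. At the other end of the chain, C4-C9 rises to a double bond and C9-C6 drops to a single bond.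

Open questions for later me: how high is the saddle point above the reactant at the geometry's own level? What do the two single-point levels give for those structures? How far does each stand from the geometry's own value? And what does the whole step release, level by level?

Unless the sentence names something else, read every energy as electronic energy at B3LYP-D3(BJ)/def2-SVP in the gas phase and every barrier as measured from the reactant at its lowest located minimum. Starting with the geometry's own level, the climb to the saddle point comes out as a barrier of 23.8 kcal/mol at B3LYP-D3(BJ)/def2-SVP in the gas phase, in electronic energy, above the reactant at its lowest located minimum. The next level, a single point on those structures, has a barrier of 23.1 kcal/mol at B3LYP-D3(BJ)/def2-TZVP//B3LYP-D3(BJ)/def2-SVP in the gas phase, in electronic energy, above the reactant at its lowest located minimum. The third level, again on those structures, yields a barrier of 25.2 kcal/mol at PBE0-D3(BJ)/def2-TZVP//B3LYP-D3(BJ)/def2-SVP in the gas phase, in electronic energy, above the reactant at its lowest located minimum.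

Now the reaction energies, in the same order. From reactant to product, the calculation starts with a -22.3 kcal/mol reaction energy at B3LYP-D3(BJ)/def2-SVP in the gas phase, in electronic energy, between the reactant and the product, each at its lowest located minimum. The next level has a -21.7 kcal/mol reaction energy at B3LYP-D3(BJ)/def2-TZVP//B3LYP-D3(BJ)/def2-SVP in the gas phase, in electronic energy, between the reactant and the product, each at its lowest located minimum. The third level yields a -22.7 kcal/mol reaction energy at PBE0-D3(BJ)/def2-TZVP//B3LYP-D3(BJ)/def2-SVP in the gas phase, in electronic energy, between the reactant and the product, each at its lowest located minimum.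

Back to the barrier, for the shifts against the geometry's own level. Going from B3LYP-D3(BJ)/def2-SVP to B3LYP-D3(BJ)/def2-TZVP//B3LYP-D3(BJ)/def2-SVP, in electronic energy in the gas phase, moves the barrier, counted from the reactant at its lowest located minimum, by 0.7 kcal/mol: the two values count as about the same. For the third level, going from B3LYP-D3(BJ)/def2-SVP to PBE0-D3(BJ)/def2-TZVP//B3LYP-D3(BJ)/def2-SVP, in electronic energy in the gas phase, raises the barrier, counted from the reactant at its lowest located minimum, by 1.4 kcal/mol.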